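A: On seeing `C[CH:1]([CH:5]=O)[C:2](=O)[CH2:4]N`, the forecaster thought of a four-centre exchange among carbons. C1 carries the methyl group and the aldehyde carbon C5. C2 is the ketone carbon, and C4 is the methylene that bears the amino group.

B: Which bonds change as drawn?

A: C4-C2 breaks, C1-C5 breaks, and C4-C5 forms. The products are `C[CH:1]=[C:2]=O` and `N[CH2:4][CH:5]=O`. The reacting atoms C1, C2, C4 and C5 make a ring of four atoms at the transition state. None of the changing bonds involves a hydrogen.

B: What did the forecaster make of the barrier?

A: The forecaster reasoned that a thermal exchange through four centres should be unfavourable in its orbitals. It reasoned that two carbon-carbon single bonds would be given up against one gained. The forecaster thought the pi bonding of the ketene would come too late to pay for that. The substituents were expected to help somewhat. The forecaster argued that the methyl group should support the developing ketene carbon, that the amino group should support the migrating carbon, and that C5 should take up the incoming carbon readily.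

B: And the geometry?

A: Both breaking bonds were expected to be stretched past their resting lengths but still partly intact. The forecaster pictured a polarised saddle point, so C4-C2 should be the longer of the two. With one bond partly made and two partly broken, the forecaster concluded that the transition state should be central.

B: Then start with the geometry. How long is the bond between the ketone carbon and the methylene?

A: The optimised reactant has C4-C2 measuring 1.53 Å at the reactant end of the path, and the saddle point has C4-C2 measuring 2.33 Å at the transition state. For this distance, the forecast of 2.25 Å for C4-C2 came out 0.08 Å too short, which counts as a hit.

B: The other breaking bond?

A: It starts with C1-C5 measuring 1.52 Å at the reactant end of the path, and the calculation finds C1-C5 measuring 1.70 Å at the transition state. The forecast of 2.10 Å for C1-C5 came out 0.40 Å too long.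

B: Where does the new bond stand?

A: The same structure shows C4-C5 measuring 1.96 Å, against C4-C5 measuring 1.52 Å at the product end of the path.

B: Lengths are one measure. What do the bond orders say?

A: A convention comes with them: by bond order is meant the Wiberg bond order in the IAO basis, by charge the IAO charge, at B3LYP-D3(BJ)/def2-SVP. By that measure C4-C2 has covered 78% of the way to its product bond order at the transition state, while C1-C5 has covered 31% of the way to its product bond order. For the forming bond, C4-C5 has covered 51% of the way to its product bond order.

B: What of the three as a group?

A: On average the three forming and breaking bonds stand at 53% of their change in bond order, with a synchronicity of 0.77 at the transition state. On where the saddle point lies, the blind forecast that the transition state would be central holds: the saddle point is central.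

B: Does the path show any intermediate stop?

A: The path has a single stage.

B: That leaves the energies. How are they counted?

A: In what comes next, unless something else is named, an energy here is an electronic energy at M06-2X/def2-TZVP on geometries from B3LYP-D3(BJ)/def2-SVP in the gas phase, and a barrier is counted from the minimum at the reactant end of the path. The two products lie at a reaction energy in electronic energy between the minima at the two ends of the path at M06-2X/def2-TZVP//B3LYP-D3(BJ)/def2-SVP in the gas phase that comes to 24.0 kcal/mol.

B: How high is the climb to the four-membered ring?

A: The computed profile has a barrier in electronic energy above the minimum at the reactant end of the path at M06-2X/def2-TZVP//B3LYP-D3(BJ)/def2-SVP in the gas phase that comes to 82.7 kcal/mol. As to that height, the blind forecast of 55.0 kcal/mol for the barrier in electronic energy above the minimum at the reactant end of the path at M06-2X/def2-TZVP//B3LYP-D3(BJ)/def2-SVP in the gas phase came out 27.7 kcal/mol too low.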